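Two groups sit on neighbouring carbons of a five-membered ring in `C[Si](C)(C)O[C:8]1=[CH:4][CH:3]=[CH:7][C@@H:5]1[SiH3:2]>>C[Si](C)(C)O[C@@:8]1([SiH3:2])[CH:4]=[CH:3][CH:7]=[CH:5]1`. On the left, C5 holds the silyl group and one hydrogen, and C8 holds the trimethylsilyloxy group through its oxygen. The ring double bonds are C8-C4 and C3-C7, and C7 is joined to C5. On the right, the silyl group and the trimethylsilyloxy group share C8. The Si2-C8 bond forms and the Si2-C5 bond breaks. C5-C7 rises to a double bond, and so does C4-C3. C8-C4 drops to a single bond, and so does C3-C7. As drawn, from left to right, this step is a [1,5]-sigmatropic shift of a silyl group around a cyclopentadiene ring.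

How high is the barrier to carrying the silyl group from C5 to C8? And how far does that number differ from level to level? The saddle point and the minima on both sides were optimised at B3LYP-D3(BJ)/def2-SVP, and every other level here is a single point on those geometries. As a convention, the level is B3LYP-D3(BJ)/def2-SVP in the gas phase and the energies are given in electronic energy, unless something else is named; a barrier is counted from the reactant at its lowest located minimum. For the silyl group to cross from C5 to C8, the calculation gives a 19.9 kcal/mol barrier in electronic energy above the reactant at its lowest located minimum at B3LYP-D3(BJ)/def2-SVP in the gas phase. With the dispersion term left off, the result on those geometries is a 21.0 kcal/mol barrier in electronic energy above the reactant at its lowest located minimum at B3LYP/def2-SVP//B3LYP-D3(BJ)/def2-SVP in the gas phase. A change of basis set on top of that brings a 20.7 kcal/mol barrier in electronic energy above the reactant at its lowest located minimum at B3LYP/6-31G(d)//B3LYP-D3(BJ)/def2-SVP in the gas phase. Back on the basis set of the geometry, a different level yields a 20.5 kcal/mol barrier in electronic energy above the reactant at its lowest located minimum at ωB97X-D/def2-SVP//B3LYP-D3(BJ)/def2-SVP in the gas phase. One of the two levels that share the remaining basis set gives a 17.1 kcal/mol barrier in electronic energy above the reactant at its lowest located minimum at PBE0-D3(BJ)/def2-TZVP//B3LYP-D3(BJ)/def2-SVP in the gas phase. The other yields an 18.3 kcal/mol barrier in electronic energy above the reactant at its lowest located minimum at ωB97M-V/def2-TZVP//B3LYP-D3(BJ)/def2-SVP in the gas phase.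

Now the two sides of the drawing, in the same order. The geometry's own level gives a reaction energy of 10.4 kcal/mol in electronic energy between the separate, relaxed molecules of the two sides at B3LYP-D3(BJ)/def2-SVP in the gas phase. With the dispersion term left off there is a reaction energy of 12.1 kcal/mol in electronic energy between the separate, relaxed molecules of the two sides at B3LYP/def2-SVP//B3LYP-D3(BJ)/def2-SVP in the gas phase, and the change of basis set brings a reaction energy of 10.8 kcal/mol in electronic energy between the separate, relaxed molecules of the two sides at B3LYP/6-31G(d)//B3LYP-D3(BJ)/def2-SVP in the gas phase. Back on the basis set of the geometry comes a reaction energy of 11.4 kcal/mol in electronic energy between the separate, relaxed molecules of the two sides at ωB97X-D/def2-SVP//B3LYP-D3(BJ)/def2-SVP in the gas phase. The two levels on the remaining basis set give a reaction energy of 11.0 kcal/mol in electronic energy between the separate, relaxed molecules of the two sides at PBE0-D3(BJ)/def2-TZVP//B3LYP-D3(BJ)/def2-SVP in the gas phase and a reaction energy of 9.8 kcal/mol in electronic energy between the separate, relaxed molecules of the two sides at ωB97M-V/def2-TZVP//B3LYP-D3(BJ)/def2-SVP in the gas phase.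

Now each level against the geometry's own, once more in that order. At B3LYP-D3(BJ)/def2-SVP, in electronic energy, the D3(BJ) dispersion term lowers the barrier, counted from the reactant at its lowest located minimum, by 1.1 kcal/mol. For the change of basis set, in electronic energy in the gas phase, the change from B3LYP-D3(BJ)/def2-SVP to B3LYP/6-31G(d)//B3LYP-D3(BJ)/def2-SVP moves the barrier, counted from the reactant at its lowest located minimum, by 0.8 kcal/mol, which counts as about the same (this shift includes the effect of dropping the dispersion correction). Back on the basis set of the geometry, in electronic energy in the gas phase, the change from B3LYP-D3(BJ)/def2-SVP to ωB97X-D/def2-SVP//B3LYP-D3(BJ)/def2-SVP moves the barrier, counted from the reactant at its lowest located minimum, by 0.6 kcal/mol, which counts as about the same. For the two levels that share the remaining basis set, in electronic energy in the gas phase, the change from B3LYP-D3(BJ)/def2-SVP to PBE0-D3(BJ)/def2-TZVP//B3LYP-D3(BJ)/def2-SVP lowers the barrier, counted from the reactant at its lowest located minimum, by 2.9 kcal/mol. Beside it stands the other one: in electronic energy in the gas phase, the change from B3LYP-D3(BJ)/def2-SVP to ωB97M-V/def2-TZVP//B3LYP-D3(BJ)/def2-SVP lowers the barrier, counted from the reactant at its lowest located minimum, by 1.7 kcal/mol.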